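The question: in the step `c1c(-n2nc(n(c2=O)C(F)F)C)c(cc(Cl)c1OC[C:4]#[CH:7])F.c1(OC)ccc([N:8]=[N+:5]=[N-:1])cc1>>Cc1n(C(F)F)c(=O)n(n1)-c1cc(OC[c:4]2[n:1][n:5][n:8]([cH:7]2)-c2ccc(cc2)OC)c(cc1F)Cl`, which bonds change, what does the transition state look like, and how large is the barrier?

In the substrate, C4 and C7 are the two alkyne carbons. C7 carries one hydrogen. C4 carries a methylene group, and an ether oxygen links that methylene to a benzene ring. This ring bears chlorine on the carbon next to the ether oxygen, a fluorine, and a five-membered ring with three nitrogens. In the anisyl azide, N8 is bound to a benzene ring with a methoxy group opposite it. N5, the central nitrogen, has a formal positive charge, and the terminal N1 has a formal negative charge.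

Comparing the two sides of the drawing, C7-N8 and C4-N1 must form: the hydrogen-bearing alkyne carbon bonds to the aryl-bearing nitrogen, and the carbon with the methylene group bonds to the terminal nitrogen. The product holds a new five-membered ring of three nitrogens and two carbons. In kind, the step is a cycloaddition of an azide to a terminal alkyne that gives the 1,4-triazole. C7-C4 is drawn as a triple bond in the substrate, and N8-N5 and N5-N1 are drawn as double bonds in the anisyl azide.

What, then, is open? How long are the new bonds at the transition state, and is one of them shorter? How far has each bond changed there? How high does the barrier lie, and what is the energy of the product side? OrbMol v2 (a neural network potential) gave the structures and energies. The potential mimics ωB97M-V with def2-TZVPD. Geometries and energies both carry a correction from a small network taught on related steps at the potential's target DFT level.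

Take the lengths. C7-N8 in the transition structure, 2.09 Å, is shorter than C4-N1, 2.16 Å. Beside these figures stand a C7-N8 distance of 1.35 Å at the end of the path and a C4-N1 distance of 1.36 Å at the path's product end.

Now the extent of change at the saddle point. In this answer, the charges and the Wiberg bond orders stem from GFN2-xTB. The new bonds show a C7-N8 bond order of 0.28 at the saddle and a C4-N1 bond order of 0.27. The alkyne unit shows a C7-C4 bond order of 2.57. The azide unit shows an N8-N5 bond order of 1.44 and an N5-N1 bond order of 2.08.

The energies remain. For the step at hand, barriers are counted from the separated molecules, as gas-phase electronic energy. The calculation yields a barrier of 14.9 kcal/mol. On the product side, this step has an energy of reaction of -75.8 kcal/mol between the separated, relaxed molecules of both sides. A single initial conformer stands behind the barrier.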